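`C/[N:3]=[N+:6](\C)[N-:1]C(=O)CC#N.C[C:9]#[CH:7]>>C[N:3]1[N:6](C)[N:1](C(=O)CC#N)[C:9](C)=[CH:7]1`

`C/[N:3]=[N+:6](\C)[N-:1]C(=O)CC#N.Cl[C:9]#[CH:7]>>C[N:3]1[N:6](C)[N:1](C(=O)CC#N)[C:9](Cl)=[CH:7]1`

The two reactions drawn here belong to one class: read from left to right, each is a 1,3-dipolar cycloaddition of an azimine to an alkyne.

Same in both the methyl member and the chloro member: the azimine. It is a chain of three nitrogens, N3, N6 and N1, drawn with a double bond between N3 and N6, a positive charge on N6 and a negative charge on N1. N3 and N6 each carry a methyl group. N1 carries a cyanoacetyl group, a carbonyl joined through a methylene to a cyano group. The partner in each member is a terminal alkyne, with a triple bond between C7 and C9 and a hydrogen on C7. Two bonds form: N3-C7 forms and N1-C9 forms. No bond breaks as drawn. N3-N6 drops to a single bond, and C7-C9 drops to a double bond. The one change between the members is the group on C9: a methyl group in the methyl member, a chlorine atom in the chloro member. C9 takes the new bond to N1, which puts the changed group directly on an atom that gains a bond. Each product is a neutral five-membered ring of N3, N6, N1, C9 and C7, with the varied group still on C9.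

Both media use one set of geometries, optimised in the gas phase; the kind of energy and the level stay the same throughout: electronic energy, at B3LYP-D3(BJ)/def2-SVP; either member's barrier starts from the separated molecules; which barrier is the lower is said only for gaps over 1.0 kcal/mol.

In the gas phase the barrier is 5.8 kcal/mol for the methyl member and 8.1 kcal/mol for the chloro member; the gap is 2.3 kcal/mol, and the lower barrier is the methyl member's.

For the methyl member the barrier in a conductor-like polarizable continuum model of acetonitrile is 9.9 kcal/mol, for the chloro member it is 10.1 kcal/mol: the two lie 0.2 kcal/mol apart, too close to call.

The change from the gas phase to the conductor-like model of acetonitrile moves the methyl member's barrier by +4.1 kcal/mol and the chloro member's by +2.0 kcal/mol; the gap between the two, counted as the chloro member's barrier less the methyl member's, changes from +2.3 kcal/mol to +0.2 kcal/mol, by 2.1 kcal/mol.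

Among 354 counted pairs that 297 reactions of the class form, a single barrier moves by a median of 3.7 kcal/mol, the gap of a pair by a median of 1.1 kcal/mol, signs left aside; eight of ten gaps stay within 2.1 kcal/mol; of the 213 pairs whose gap is called in the gas phase, the order in the conductor-like model of acetonitrile is the same in 173, the reverse in 2 and too close to call in 38; this pair is one of those counted.

If a further pair of this class is in question, the gap in the conductor-like model of acetonitrile is usually found within 2.1 kcal/mol of the gap in the gas phase; a barrier by itself moves by 3.7 kcal/mol in the median, at least twice as far as a gap (1.1 kcal/mol); none of these numbers says how accurate the continuum model is.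

This pair's gap moves by 2.1 kcal/mol, within the allowance of 2.1 kcal/mol; and the order that is called in the gas phase cannot be called in the conductor-like model of acetonitrile.

How often such an estimate holds was counted on some computed cases of the class; for further cases it may hold less often.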